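The reactant is the formyl hydrazone of acetone: a carbon bearing two methyl groups is doubly bonded to one nitrogen, and the neighbouring nitrogen carries a hydrogen and the formyl group. In the product the formyl group sits on the dimethyl carbon, next to a nitrogen-nitrogen double bond.

`C[C:8](C)=[N:1][NH:5][CH:9]=O>>[H]/[N:5]=[N:1]/[C:8](C)(C)[CH:9]=O`

C8-C9 forms and N5-C9 breaks, and the reacting atoms form a ring of four atoms at the transition state.

The IAO charges on the labelled atoms, at B3LYP-D3(BJ)/def2-SVP, in e, each at the reactant end of the path, at the transition state and at the product end: C9 0.30, 0.22, 0.26; N5 -0.23, -0.11, -0.28; N1 -0.21, -0.11, -0.12; C8 0.17, 0.06, 0.09.

N5 is the nitrogen that holds the hydrogen on both sides of the drawing and the formyl carbon in the reactant alone; in the calculation, at the transition state N5 is more positive than at the reactant end of the path, by 0.12 e, and than at the product end, by 0.17 e. C8 is the carbon with the two methyl groups, the end of the hydrazone double bond, and the largest shift toward negative charge among the labelled atoms on the way to the transition state is C8's: 0.11 e. N1 is the nitrogen between C8 and N5, bonded to both throughout, and the two largest shifts toward positive charge among the labelled atoms on the way to the transition state are N5's and N1's: 0.12 e and 0.10 e.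

The Wiberg bond orders (IAO basis, at B3LYP-D3(BJ)/def2-SVP) of the bonds that change, again at the reactant end of the path, the transition state and the product end: C8-C9 0.02, 0.53, 0.93; N5-C9 1.18, 0.77, 0.02; N5-N1 1.05, 1.59, 1.97; C8-N1 1.82, 1.18, 0.96.

C9 is the formyl carbon, which keeps its oxygen and its hydrogen while it changes its neighbour from nitrogen to carbon; for its two bonds in the ring, at the transition state C8-C9, which forms, has gone through 56% of its change in bond order, the most among the bonds that form or break, and N5-C9, which breaks, through 36%, the least.

Reactant end of the path, transition state, product end: in that order, the sum of the Wiberg orders of the changing bonds that end at one atom: N5 (N5-C9 and N5-N1): 2.23, 2.36, 1.99, the transition state's the highest of the three; C8 (C8-C9 and C8-N1): 1.84, 1.71, 1.89, the transition state's the lowest of the three; N1 (N5-N1 and C8-N1): 2.87, 2.77, 2.93, the transition state's the lowest of the three.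

Of every 100 labelled nitrogen and oxygen atoms, in the steps computed for this set as this one was, that have two or more changing bonds and are more positive at the transition state than at either end of the path, the sum of these bonds' orders is highest at the transition state, by 0.10 or more against both ends, in 97, neither highest nor lowest by that much in 2, and lowest in 1; N5 is one of the 97 with the highest sum at the transition state.

For this migration of the formyl group from N5 to C8 the computed path has a 61.0 kcal/mol barrier in electronic energy above the minimum at the reactant end of the path at ωB97M-V/def2-TZVP//B3LYP-D3(BJ)/def2-SVP in the gas phase.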